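The bonds to be made in `Fc1c(F)c(F)c([N:8]=[N+:3]=[N-:1])c(F)c1F.C/[CH:9]=[CH:7]/C=O>>C[C@@H:9]1[N:8](c2c(F)c(F)c(F)c(F)c2F)[N:3]=[N:1][C@H:7]1C=O` are N8-C9 and N1-C7. N8 is the azide nitrogen that carries the ring with its five fluorine atoms, and N1 is the terminal nitrogen at the other end of the azide, with N3 between the two. In the azide as drawn, N3 carries a formal positive charge and N1 a formal negative one; the product as drawn carries no formal charges. On the other partner, C9 bears the methyl group and C7 bears the carbonyl group, and these two groups stand trans across the double bond as drawn. None of the drawn bonds is broken outright, and no atom leaves either partner; C9-C7 and N8-N3 each drop to a single bond. The azide brings three nitrogen atoms and the alkene two carbon atoms, so a five-membered ring closes. In the product, C7 and C9 are drawn as stereocentres, each holding one hydrogen.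

As drawn, from left to right, this step is a 1,3-dipolar cycloaddition of an azide to an alkene.

A drawing holds no energy and no bond order, and from here on the calculation speaks. The level is B3LYP-D3(BJ)/def2-SVP in the gas phase, the energies are given in electronic energy and a barrier is counted from the complex of the two partners, unless something else is named. In the same way, the charges are IAO charges and the bond orders are of Wiberg's kind, in the IAO basis.

Where does the transition state lie? The transition state lies at 46% of the stretch of the path in which the bonds change. How high does it stand? The calculation gives a barrier of 20.8 kcal/mol in electronic energy above the complex of the two partners at B3LYP-D3(BJ)/def2-SVP in the gas phase. Beside it stands a barrier of 24.0 kcal/mol in electronic energy above the complex of the two partners at ωB97M-V/def2-TZVP//B3LYP-D3(BJ)/def2-SVP in the gas phase. How far have the two forming bonds come at that point? Early or late is judged here by the bond orders: on average the two forming bonds have come 35% of their way at the transition state (early under 40%, late over 60%), which makes it early; the place on the way, in per cent of the stretch, is a second measure. The shape of the transition state is s-cis: the oxygen of the carbonyl group on C7 lies on the same side of its bond to C7 as the double bond C9-C7. The path has a single stage.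

Along the path, the atoms to watch are N8, C9, N1 and C7: once 49% of the stretch of the path in which the bonds change lies behind, the electronic energy at B3LYP-D3(BJ)/def2-SVP in the gas phase has come to 20.7 kcal/mol above the complex of the two partners; N8-C9 measures 2.05 Å (bond order 0.39), N1-C7 measures 2.15 Å (0.38). The pairs to look at once more are N8 with C9 and N1 with C7: once 100% of that stretch lies behind, the energy has come to -7.1 kcal/mol; N8-C9 measures 1.55 Å (bond order 0.89), N1-C7 measures 1.57 Å (0.92). At 100% of that stretch the path is not yet at its end: the energy there lies 5.6 kcal/mol above the minimum at the product end of the path. The step as a whole has a reaction energy that comes to -12.7 kcal/mol in electronic energy between the minima at the two ends of the path at B3LYP-D3(BJ)/def2-SVP in the gas phase.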